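The bonds to be made and broken stand in the reaction as drawn, `CC(=O)/[CH:5]=[CH:1]/[CH2:6][O:4][C:8](C(Cl)(Cl)Cl)=[NH:3]>>CC(=O)[C@@H:5]([CH:1]=[CH2:6])[NH:3][C:8](C(Cl)(Cl)Cl)=[O:4]`: N3-C5 forms and O4-C6 breaks. In the same step C8-O4 rises to a double bond and C6-C1 rises to a double bond, while N3-C8 drops to a single bond and C1-C5 drops to a single bond.

As drawn, from left to right, this step is a [3,3]-sigmatropic rearrangement of an allylic imidate to an amide (the Overman type).

Where do the structures come from? The saddle point and the minima on both sides were optimised at B3LYP-D3(BJ)/def2-SVP in the gas phase. At the saddle point the reacting atoms form a ring of six atoms, and its shape is a chair.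

How high is the barrier at the level of these geometries, and what is the reaction energy? Energies are given in electronic energy at B3LYP-D3(BJ)/def2-SVP in the gas phase and a barrier is counted from the reactant at its lowest located minimum, unless something else is named. The calculation finds a barrier of 31.1 kcal/mol above the reactant at its lowest located minimum, in electronic energy at B3LYP-D3(BJ)/def2-SVP in the gas phase. The step as a whole carries a reaction energy of -17.8 kcal/mol between the reactant and the product, each at its lowest located minimum, in electronic energy at B3LYP-D3(BJ)/def2-SVP in the gas phase.

What becomes of these two numbers when the structures stay as they are and only the level changes? Each level below is a single point on them.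

Take B3LYP/6-31G(d) to begin with. Its single point yields a barrier of 34.9 kcal/mol above the reactant at its lowest located minimum, in electronic energy at B3LYP/6-31G(d)//B3LYP-D3(BJ)/def2-SVP in the gas phase. For the two ends of the step it has a reaction energy of -15.1 kcal/mol between the reactant and the product, each at its lowest located minimum, in electronic energy at B3LYP/6-31G(d)//B3LYP-D3(BJ)/def2-SVP in the gas phase. And the shift? From B3LYP-D3(BJ)/def2-SVP to B3LYP/6-31G(d)//B3LYP-D3(BJ)/def2-SVP the barrier, counted from the reactant at its lowest located minimum, rises by 3.8 kcal/mol; both barriers are in electronic energy in the gas phase.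

What happens with another functional on the basis set of the geometry's level? Here PBE0-D3(BJ)/def2-SVP comes in, with a barrier of 35.2 kcal/mol above the reactant at its lowest located minimum, in electronic energy at PBE0-D3(BJ)/def2-SVP//B3LYP-D3(BJ)/def2-SVP in the gas phase. Its figure for the whole step is a reaction energy of -18.9 kcal/mol between the reactant and the product, each at its lowest located minimum, in electronic energy at PBE0-D3(BJ)/def2-SVP//B3LYP-D3(BJ)/def2-SVP in the gas phase. From B3LYP-D3(BJ)/def2-SVP to PBE0-D3(BJ)/def2-SVP//B3LYP-D3(BJ)/def2-SVP the barrier, counted from the reactant at its lowest located minimum, rises by 4.1 kcal/mol; both barriers are in electronic energy in the gas phase.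

Two levels remain, and they share one basis set. What does the first of them say? The single point at M06-2X/6-311+G(d,p) comes to a barrier of 38.3 kcal/mol above the reactant at its lowest located minimum, in electronic energy at M06-2X/6-311+G(d,p)//B3LYP-D3(BJ)/def2-SVP in the gas phase. The step then carries a reaction energy of -16.2 kcal/mol between the reactant and the product, each at its lowest located minimum, in electronic energy at M06-2X/6-311+G(d,p)//B3LYP-D3(BJ)/def2-SVP in the gas phase. From B3LYP-D3(BJ)/def2-SVP to M06-2X/6-311+G(d,p)//B3LYP-D3(BJ)/def2-SVP the barrier, counted from the reactant at its lowest located minimum, rises by 7.2 kcal/mol; both barriers are in electronic energy in the gas phase.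

And the second, ωB97X-D/6-311+G(d,p)? On these structures the calculation arrives at a barrier of 36.6 kcal/mol above the reactant at its lowest located minimum, in electronic energy at ωB97X-D/6-311+G(d,p)//B3LYP-D3(BJ)/def2-SVP in the gas phase. Between the two ends stands a reaction energy of -18.7 kcal/mol between the reactant and the product, each at its lowest located minimum, in electronic energy at ωB97X-D/6-311+G(d,p)//B3LYP-D3(BJ)/def2-SVP in the gas phase. From B3LYP-D3(BJ)/def2-SVP to ωB97X-D/6-311+G(d,p)//B3LYP-D3(BJ)/def2-SVP the barrier, counted from the reactant at its lowest located minimum, rises by 5.5 kcal/mol; both barriers are in electronic energy in the gas phase.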